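What does the step `CC(C)[CH-:8][N+:4](C)(C)[CH2:6][CH3:2]>>[CH2:2]=[CH2:6].CC(C)[CH2:8][N:4](C)C` have to do, and how high is its barrier?

The bond to make is H2-C8, and the bonds to break are H2-C2 and C6-N4. As drawn, from left to right, this step is an alpha',beta elimination of a free ammonium ylide over five centres, the ylide carbon taking the beta hydrogen, giving an alkene and a tertiary amine. In the reactant, N4 carries the formal positive charge and bears two methyl groups, the ethyl group through C6, and C8. C8 carries the formal negative charge and bears one hydrogen and an isopropyl group. C6 is a methylene carbon joined to N4 and C2, and C2 is the methyl end of the ethyl group, with H2 as one of its three hydrogens. H2 passes from C2 to C8, and C2-C6 rises to a double bond: the new molecule is ethene. N4 is now a neutral nitrogen, and C8 bears the former H2 as its second hydrogen.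

Both barriers are electronic energies in the gas phase, counted from the reactant at its lowest located minimum, on geometries from B3LYP-D3(BJ)/def2-SVP. At B3LYP-D3(BJ)/def2-SVP this step's barrier is 8.6 kcal/mol, at B3LYP-D3(BJ)/def2-TZVP 9.8 kcal/mol: a move by +1.2 kcal/mol. Computed alike, 35 steps of its class show a median move of +0.9 kcal/mol; eight of ten of those steps lie between +0.4 kcal/mol and +1.4 kcal/mol: this step lies inside that span. The class's median added to the barrier at B3LYP-D3(BJ)/def2-SVP estimates the barrier at B3LYP-D3(BJ)/def2-TZVP for a next step computed alike, 0.5 kcal/mol being the allowance: the sum lay that near in eight of ten or more of the steps counted. With no median added, this step's two barriers, 8.6 kcal/mol and 9.8 kcal/mol, are 1.2 kcal/mol apart; the class's median added gives a sum of 9.5 kcal/mol, 0.3 kcal/mol away: within the allowance. This step is itself among the 35 steps counted.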